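`C/[N:2]=[CH:5]/[CH-:6][N+:8]#[C:4]c1ccccc1F`

A methyl group sits on N2 and an ortho-fluorophenyl group on C4, the two atoms that are joined in `C/[N:2]=[CH:5]/[CH-:6][N+:8]#[C:4]c1ccccc1F>>C[n:2]1[cH:5][cH:6][n:8][c:4]1-c1ccccc1F`.

The step drawn here, read from left to right, is a ring closure of a C-imidoyl nitrile ylide to an imidazole.

What is the molecule on the left? `C/[N:2]=[CH:5]/[CH-:6][N+:8]#[C:4]c1ccccc1F` is an open chain that runs N2, C5, C6, N8, C4, with N2 and C4 at its two ends. Its drawing carries a formal negative charge on C6 and a formal positive charge on N8, and the molecule as a whole is neutral. The fluorine stands on the ring carbon next to the one bonded to C4.

What is the molecule on the right? `Cn1ccnc1-c1ccccc1F` is a neutral imidazole, with one five-membered ring of two nitrogens and three carbons and no formal charge on any atom.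

Which bonds are new, and which are gone? One bond forms: C4-N2 closes the ring. No bond breaks as drawn, and every pair of atoms joined on the left stays joined on the right.

What becomes of the bonds in the chain? C5-N2 drops to a single bond, and C6-C5 rises to a double bond. C4-N8 is drawn triple on the left and double on the right. The formal charges on C6 and N8 have no counterpart on the product side.

Where do the two groups stand in the product? The methyl group and the ortho-fluorophenyl group sit on neighbouring ring atoms, joined through the new bond.

Each reaction energy is the difference between the reactant and the product, each at its lowest located minimum: what the product side has, less what the reactant side has; a single level serves throughout, B3LYP-D3(BJ)/def2-SVP in the gas phase, for geometries and harmonic frequencies too; the class is one in which one molecule becomes another; 298.15 K, every species an ideal gas at 1 atm; the entropy term means minus the temperature times the entropy of the product side less that of the reactant side, so lost entropy shows as a plus.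

This step has an electronic reaction energy of -59.2 kcal/mol; in free energy it stands at -54.0 kcal/mol: a correction of +5.2 kcal/mol.

The correction splits into +2.1 kcal/mol from zero-point energy and thermal enthalpy and +3.1 kcal/mol from the entropy term.

Taking every class together, over 17,607 computed steps in which one molecule becomes another, none larger than 26 non-hydrogen atoms, the median of the corrections is +0.1 kcal/mol and four in five fall between -1.6 kcal/mol and +3.1 kcal/mol; without a class to go by, the rule by the count of molecules gives the estimate: the electronic reaction energy itself, with a margin of 3.0 kcal/mol.

For the 77 steps counted in this class alone the correction has a median of +4.9 kcal/mol and spans +3.8 kcal/mol to +5.8 kcal/mol in four cases of five; the step told here stands inside that range.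

The class's rule gives a further step's reaction energy in free energy as its electronic reaction energy plus 4.9 kcal/mol, and its margin is 1.1 kcal/mol, and at least four in five of the counted corrections lie that near the median; such a margin covers the correction alone and says nothing of how accurate either reaction energy is.

Worked on this step, the rule by the count of molecules keeps -59.2 kcal/mol; the calculation has -54.0 kcal/mol; the two lie 5.2 kcal/mol apart, outside the count's margin of 3.0 kcal/mol.

Worked with the class's median, -59.2 kcal/mol plus 4.9 kcal/mol comes to -54.3 kcal/mol, which lies 0.3 kcal/mol from the computed -54.0 kcal/mol, inside the class's margin of 1.1 kcal/mol; of the two the class's rule lands nearer. On the same geometries the more reliable ωB97M-V/def2-TZVP gives this step an electronic reaction energy of -66.4 kcal/mol.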